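In the ylide `[CH2-:3]/[N+:2](C)=[CH:5]\C#N` the central N2 carries a methyl group and joins two carbon ends: C3, an unsubstituted methylene with the formal negative charge, and C5, which bears a cyano group. In the alkene `[CH2:7]=[CH:4]C(=O)N(C)C` C4 sits next to the carbonyl of the dimethylamide group, and C7 is the free methylene end. C5-C7 forms and C3-C4 forms in the same step, and the product `CN(C)C(=O)[C@H]1C[C@@H](C#N)N(C)C1` holds a five-membered ring with nitrogen in it. The calculated saddle point is the exo one, with the amide carbonyl group s-cis to the reacting double bond beside it.

The forecaster reasoned that the cyano group and the amide would both steady the charges that develop and would thereby make the climb easier. It thought that a cyano-bearing ylide should react less readily than a bare one, yet should remain a strong nucleophile. The forecaster judged the dimethylamide to be a weaker acceptor than an ester or a nitrile. For the reaction energy it reasoned that two pi bonds would be exchanged for two sigma bonds, that the new ring should cost next to nothing, and that the charge separation of the ylide would be cancelled.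

A convention comes before any energy: unless something else is named, an energy here is an electronic energy at ωB97M-V/def2-TZVP on geometries from B3LYP-D3(BJ)/def2-SVP in the gas phase, and a barrier is counted from the separated molecules. For the climb to the saddle point the calculation finds a -0.6 kcal/mol barrier in electronic energy above the separated molecules at ωB97M-V/def2-TZVP//B3LYP-D3(BJ)/def2-SVP in the gas phase. The blind forecast of 10.0 kcal/mol for the barrier in electronic energy above the separated molecules at ωB97M-V/def2-TZVP//B3LYP-D3(BJ)/def2-SVP in the gas phase was 10.6 kcal/mol too high. The product side lies at a reaction energy of -64.1 kcal/mol in electronic energy between the separate, relaxed molecules of the two sides at ωB97M-V/def2-TZVP//B3LYP-D3(BJ)/def2-SVP in the gas phase. On the energy of the whole step, the blind forecast of -42.0 kcal/mol for the reaction energy in electronic energy between the separate, relaxed molecules of the two sides at ωB97M-V/def2-TZVP//B3LYP-D3(BJ)/def2-SVP in the gas phase was 22.1 kcal/mol too high.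

The starting point of the count is the next thing that can be varied. The two partners form a complex ahead of the saddle point, and from there the same saddle point presents a 4.0 kcal/mol barrier in electronic energy above the complex of the two partners at ωB97M-V/def2-TZVP//B3LYP-D3(BJ)/def2-SVP in the gas phase. At the geometry's own level, counted from the complex of the two partners the barrier in electronic energy at B3LYP-D3(BJ)/def2-SVP in the gas phase is 6.6 kcal/mol higher than counted from the separated molecules. Keep basis-set superposition in mind: with a double-zeta basis, partners that sit close use each other's basis functions, so the complex and the saddle point both come out a few kcal/mol too low relative to the separated molecules.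

The level of theory remains: with the saddle point and the minima on both sides kept as optimised at B3LYP-D3(BJ)/def2-SVP, the barrier in electronic energy above the separated molecules in the gas phase comes to -3.6 kcal/mol at B3LYP-D3(BJ)/def2-SVP, -4.7 kcal/mol at PBE0-D3(BJ)/def2-SVP, -2.1 kcal/mol at PBE0-D3(BJ)/def2-TZVP and -0.6 kcal/mol at ωB97M-V/def2-TZVP. Within the small basis, set against B3LYP-D3(BJ)/def2-SVP, PBE0-D3(BJ)/def2-SVP//B3LYP-D3(BJ)/def2-SVP lowers the barrier, counted from the separated molecules, by 1.1 kcal/mol, both in electronic energy in the gas phase. With the triple-zeta basis, set against B3LYP-D3(BJ)/def2-SVP, PBE0-D3(BJ)/def2-TZVP//B3LYP-D3(BJ)/def2-SVP raises the barrier, counted from the separated molecules, by 1.5 kcal/mol, both in electronic energy in the gas phase.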